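What is the barrier of `C[NH:5][CH:4](C)[N:1]=[C:2]=O>>C[NH:5][C:2](=O)/[N:1]=[CH:4]/C` in two kinds of calculation, and what do I allow for on a next step of its kind?

N5-C2 has to be made and C4-N5 has to be broken. A carbon-nitrogen bond forms, a carbon-nitrogen bond breaks, a carbon-nitrogen single bond becomes a double bond and a carbon-nitrogen double bond becomes a single bond: this step and the other members of its class, steps that start from one molecule, taken from a public data set and computed anew, share this pattern of bonds. The class takes in which changing bonds share an atom and leaves out all else in a structure; in size the members go up to 10 non-hydrogen atoms.

Let us take the drawing slowly. The reactant is a single open-chain molecule, an isocyanate: N1 is doubly bonded to C2, and C2 is doubly bonded to oxygen. N1 is singly bonded to C4, a carbon that also bears a hydrogen, a methyl group and N5. N5 is a secondary amine nitrogen with a methyl group and one hydrogen, so C4 holds two nitrogens. C2 carries nothing besides N1 and its oxygen. Along the chain, C4 and N1 are the two atoms between N5 and C2, and the new bond joins these ends. At the saddle point C4, N1, C2 and N5 form a ring of four atoms. In the same step N1-C2 drops to a single bond and C4-N1 rises to a double bond. The product is a urea carrying an imine: C2 now bears oxygen, N1 and N5, and C4 bears a double bond to N1.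

The geometries come from B3LYP-D3(BJ)/def2-SVP; the barriers, electronic energies in the gas phase, count from the minimum at the reactant end of the path. This step's barrier is 40.4 kcal/mol at B3LYP/def2-SVP and 40.1 kcal/mol at B3LYP-D3(BJ)/def2-SVP: it moves by -0.3 kcal/mol. For that change the class's median is -0.7 kcal/mol over 116 steps computed alike; eight of ten lie between -2.3 kcal/mol and 0.0 kcal/mol; this step lies inside that span. The class's median move, -0.7 kcal/mol, is smaller than the allowance, so it is the allowance that counts; for a next step of this class computed alike, add the class's median to its barrier at B3LYP/def2-SVP and allow 1.6 kcal/mol either way for the barrier at B3LYP-D3(BJ)/def2-SVP: eight of ten or more of the counted steps lay inside. Taken as it is, this step's barrier at B3LYP/def2-SVP misses the one at B3LYP-D3(BJ)/def2-SVP by 0.3 kcal/mol; with the median added it reads 39.7 kcal/mol and misses by 0.4 kcal/mol: within the allowance; for this one step adding the median widens the miss. This step is itself among the 116 steps counted.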